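In the substrate `COc1cc2c(cc1O)O[CH2:7][C@@H](c1ccc(O)cc1)C2`, C7 is a methylene carbon in the ring, bonded to the ring oxygen and to the stereocentre that bears the hydroxyphenyl group. The oxygen-containing ring is six-membered and fused to a benzene ring that carries a methoxy group and a hydroxyl group. In the phthalimide oxyl `O=C1c2ccccc2C(=O)[N:9]1[O:1]`, O1 is bonded to N9, and N9 stands between the two carbonyl carbons of the imide ring. The products as drawn are `COc1cc2c(cc1O)O[CH:7][C@@H](c1ccc(O)cc1)C2` and `O=C1c2ccccc2C(=O)[N:9]1[OH:1]`. As drawn, the step is a hydrogen atom transfer to the phthalimide N-oxyl radical. C7-H7 breaks and H7-O1 forms. In the first product, C7 is a radical centre next to the ring oxygen and bears one hydrogen; in the second, O1 is a hydroxyl oxygen on N9. The hydroxyl groups and the methoxy group of the substrate are untouched in the drawing.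

How long are the two bonds to H7 in the transition structure? And what of N9-O1, drawn single on both sides? For the breaking bond, the calculation places a C7-H7 distance of 1.09 Å at the path's start and a C7-H7 distance of 1.32 Å at the saddle. The new bond on the oxyl oxygen shows an H7-O1 distance of 1.25 Å at the transition state and an H7-O1 distance of 0.98 Å at the path's product end. The neighbouring bond on that oxygen has an N9-O1 length of 1.25 Å at the path's start, an N9-O1 distance of 1.33 Å at the saddle and an N9-O1 distance of 1.36 Å at the end of the path.

How high does the barrier lie, and where does the step finish? Structures and energies come from OrbMol v2, which is a neural network potential. The potential approximates ωB97M-V with def2-TZVPD. A small network taught on like steps at the potential's target DFT level corrected the electronic energies. As for the height, barriers count from the partners' complex, in gas-phase electronic energy. The transfer of H7 from C7 to O1 has a barrier of 25.8 kcal/mol. The step closes with a 12.2 kcal/mol reaction energy from one end of the path to the other, the products staying together as one complex. The start is one located arrangement of the partners, in one conformer, which need not be the lowest. The electronic energies contain no zero-point energy, and a hydrogen moves in this step.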